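`[H]/[N:2]=[CH:7]/N[CH2:1][CH2:5]O`

Two bonds carry this rearrangement: C5-N2 forms and C5-C1 breaks. In the reactant `[H]/[N:2]=[CH:7]/N[CH2:1][CH2:5]O` the imine nitrogen N2 is double-bonded to C7 and bears one hydrogen; C7 is joined through the amine nitrogen to the methylene C1, and C1 is bonded to C5, the carbon that holds the hydroxyl group. The hydroxymethyl unit built on C5 leaves C1 and is taken up by N2. In the product `O[CH2:5][NH:2]/[CH:7]=[NH+]\[CH2-:1]` C5 stands on N2, and C7-N2 drops to a single bond. The nitrogen between C7 and C1 is now drawn double-bonded to C7 with a formal positive charge, while C1, left as a terminal methylene, is drawn with a formal negative charge. A neutral chain with no formal charges has thus become a structure with two opposite charges on neighbouring atoms.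

The saddle point and the minima on either side of it were optimised at B3LYP-D3(BJ)/def2-SVP in the gas phase; every other level discussed is a single point on those same structures. Two questions are open. How high is the climb for moving a carbon group from carbon to nitrogen in one step? And how does that number differ among the levels applied to this saddle point?

A convention is needed for the energies: unless something else is named, an energy here is an electronic energy at B3LYP-D3(BJ)/def2-SVP in the gas phase, and a barrier is counted from the minimum at the reactant end of the path. With the geometries held as described, the barrier in electronic energy above the minimum at the reactant end of the path in the gas phase, always with the saddle point and the minima on both sides as optimised at B3LYP-D3(BJ)/def2-SVP, comes to 79.8 kcal/mol at B3LYP-D3(BJ)/def2-SVP, 81.7 kcal/mol at B3LYP/def2-SVP and 87.1 kcal/mol at ωB97M-V/def2-TZVP.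

The reaction energies deserve a paragraph of their own. For the geometry's own level the calculation gives a reaction energy in electronic energy between the minima at the two ends of the path at B3LYP-D3(BJ)/def2-SVP in the gas phase that comes to 40.2 kcal/mol. With the dispersion term left out one obtains a reaction energy in electronic energy between the minima at the two ends of the path at B3LYP/def2-SVP//B3LYP-D3(BJ)/def2-SVP in the gas phase that comes to 41.4 kcal/mol. The third level yields a reaction energy in electronic energy between the minima at the two ends of the path at ωB97M-V/def2-TZVP//B3LYP-D3(BJ)/def2-SVP in the gas phase that comes to 46.4 kcal/mol.

What remains is the set of differences against the geometry's own level, taken in the same order of levels. On the contribution of the dispersion term, at B3LYP-D3(BJ)/def2-SVP, in electronic energy, the D3(BJ) dispersion term lowers the barrier, counted from the minimum at the reactant end of the path, by 1.9 kcal/mol. For the third level, going from B3LYP-D3(BJ)/def2-SVP to ωB97M-V/def2-TZVP//B3LYP-D3(BJ)/def2-SVP, in electronic energy in the gas phase, raises the barrier, counted from the minimum at the reactant end of the path, by 7.3 kcal/mol.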